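Bonds to make in `CCOC(=O)[c:7]1[n:9][n:1][cH:2][n:6][n:3]1.[CH:5]#[CH:8]>>CCOC(=O)[C@@:7]12[N:9]=[N:1][C@@H:2]([N:6]=[N:3]1)[CH:8]=[CH:5]2`: C7-C5 and C2-C8; no bond is drawn as breaking. As drawn, from left to right, this step is a Diels-Alder reaction of an azine with an alkyne. The left partner, `CCOC(=O)[c:7]1[n:9][n:1][cH:2][n:6][n:3]1`, is a six-membered ring of C7, N9, N1, C2, N6 and N3, four nitrogens and two carbons, with the nitrogens adjacent in pairs. C7 carries the ethyl ester group and C2 carries a hydrogen. The other partner, `[CH:5]#[CH:8]`, is ethyne: C5 and C8 joined by a triple bond, with one hydrogen on each. C5-C8 drops to a double bond. In the azine, C7-N3, C7-N9, N6-C2 and N1-C2 each drop to a single bond, while N3-N6 and N9-N1 each rise to a double bond. The product, `CCOC(=O)[C@:7]12[CH:5]=[CH:8][C@H:2]([N:6]=[N:3]1)[N:1]=[N:9]2`, is bicyclic, with C7 and C2 as bridgeheads joined by three bridges of two atoms each: N9 and N1, N3 and N6, C5 and C8. Each bridgehead has four neighbours: for C7 these are the ester carbon, N3, N9 and C5, and for C2 the hydrogen, N1, N6 and C8. As its zero a barrier has the separated molecules; nothing was optimised in a solvent model: the gas-phase geometries are kept, and the energy in such a model is computed on them as they are; every barrier here is an electronic energy at B3LYP-D3(BJ)/def2-SVP. For this step the calculation gives a barrier of 13.9 kcal/mol in a conductor-like polarizable continuum model of acetonitrile and of 15.5 kcal/mol in the SMD (solvation model based on density) continuum model of acetonitrile, a shift of +1.6 kcal/mol with the change of model. In the class as counted, 182 steps, the shift of the barrier has +1.8 kcal/mol as its median and +1.3 kcal/mol to +2.3 kcal/mol as the span of eight in ten; this step, itself counted, lies within that span. For a further step that belongs to this class, the estimate of the barrier in the SMD model of acetonitrile is the value in the conductor-like model of acetonitrile plus 1.8 kcal/mol; the margin on that is 0.5 kcal/mol (so far does the span reach from its median); such a margin leaves each model's own error aside. For the step at hand, 13.9 kcal/mol plus 1.8 kcal/mol gives 15.7 kcal/mol; the calculation in the SMD model of acetonitrile gives 15.5 kcal/mol, so that 0.2 kcal/mol lies between the two, inside the margin; with nothing added the gap would be 1.6 kcal/mol.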